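The groups on and next to the reacting atoms can be read from the reaction as drawn: `[CH3:6][OH:1].C/[CH:5]=[N:7]/c1ccc(OC(F)(F)F)cc1>>[CH2:6]=[O:1].C[CH2:5][NH:7]c1ccc(OC(F)(F)F)cc1`. The step drawn here, read from left to right, is an uncatalysed transfer of two hydrogens from an alcohol to an imine. The alcohol is methanol. Its carbon C6 carries O1 and three hydrogens, one of them named H6, and O1 carries H1; no other group sits on either atom. The imine has a double bond between C5 and N7. C5 bears a methyl group and one hydrogen. N7 bears no hydrogen and carries a benzene ring of six carbons. The methyl group and this ring stand on opposite sides of the double bond as drawn. The ring has one substituent besides N7, a trifluoromethoxy group, on the carbon para to the one bonded to N7; its oxygen joins the ring to a carbon with three fluorines. No drawn species has a formal charge. The alcohol gives up its two hydrogens from neighbouring atoms, C6 and O1, and the imine takes them up on neighbouring atoms, C5 and N7. Two bonds break, C6-H6 and O1-H1. Two bonds form, H6-C5 and H1-N7. The methyl group on C5 and the ring with its substituent undergo no bond change. C6-O1 rises to a double bond in formaldehyde, where C6 now bears two hydrogens. C5-N7 drops to a single bond in the amine `C[CH2:5][NH:7]c1ccc(OC(F)(F)F)cc1`: C5 is now the methylene carbon of an ethyl group on N7, and N7 bears the former H1 beside the ring. The geometries come from B3LYP-D3(BJ)/def2-SVP; the barriers, electronic energies in the gas phase, count from the separated molecules. 18.5 kcal/mol at B3LYP-D3(BJ)/def2-SVP, 24.7 kcal/mol at B3LYP-D3(BJ)/def2-TZVP: this step's barrier moves by +6.2 kcal/mol between the two. Over 31 steps of the class, computed alike, that change has a median of +6.1 kcal/mol; its middle eight tenths run from +5.0 kcal/mol to +7.1 kcal/mol: this step lies inside that span. Add the class's median to a barrier at B3LYP-D3(BJ)/def2-SVP: in eight of ten or more of these steps the sum lay within 1.1 kcal/mol of the barrier at B3LYP-D3(BJ)/def2-TZVP; on a next step of the class allow for as much. Held against this step: the sum, 24.6 kcal/mol, lies 0.1 kcal/mol from the barrier at B3LYP-D3(BJ)/def2-TZVP, 24.7 kcal/mol: inside the allowance.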